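Cyclopropyl member: `FC(F)(F)[C:9]1=[C:6](C(F)(F)F)[C@:3]2(C3CC3)O[C@H:2]1[CH:8]=[CH:4]2>>FC(F)(F)[c:9]1[c:6](C(F)(F)F)[c:3](C2CC2)o[cH:2]1.[CH:4]#[CH:8]`

Difluoromethyl member: `FC(F)[C@@:3]12O[C@@H:2]([CH:8]=[CH:4]1)[C:9](C(F)(F)F)=[C:6]2C(F)(F)F>>FC(F)[c:3]1o[cH:2][c:9](C(F)(F)F)[c:6]1C(F)(F)F.[CH:4]#[CH:8]`

The two reactions shown share their class: either one, taken from left to right as drawn, is a retro-Diels-Alder loss of an alkyne from a 7-oxanorbornadiene to a furan.

Both members share one skeleton: a ring of six carbons, C2, C8, C4, C3, C6 and C9, bridged by an oxygen between C2 and C3, with a trifluoromethyl group on C6, another on C9, and hydrogen on C2, C4 and C8. The left-hand side of each reaction is that one bicyclic molecule, with a double bond between C6 and C9 and another between C4 and C8. The right-hand side is two molecules: a furan, whose five-membered ring runs through the oxygen, C2, C9, C6 and C3, and ethyne, made of C4 and C8.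

For both members, C3-C4 breaks and C2-C8 breaks. No new pair of atoms is joined on the right-hand side. Within the furan, C3-C6 rises to a double bond, C9-C2 rises to a double bond, and C6-C9 drops to a single bond. C8-C4, drawn double on the left, is a triple bond on the right.

The one changed group is the substituent on C3. In the cyclopropyl member it is a three-membered carbon ring attached through one of its carbons; in the difluoromethyl member it is a single carbon carrying two fluorines and a hydrogen. On the left-hand side it stands directly on C3, one end of the breaking C3-C4 bond. On the right-hand side it stands on C3 of the furan, next to the ring oxygen and C6.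

The same structures, those optimised at B3LYP-D3(BJ)/def2-SVP, are used at both levels; either member's reaction energy is a difference between the separate, relaxed molecules of the two sides: right-hand side less left-hand side; reaction energies are ranked with their signs, the more negative being the lower, and not ranked at 1.0 kcal/mol or less apart; gas phase and electronic energy are common to the four reaction energies.

The reaction energies at B3LYP-D3(BJ)/def2-SVP are 13.4 kcal/mol (the cyclopropyl member) and 18.1 kcal/mol (the difluoromethyl member), so that the cyclopropyl member lies 4.7 kcal/mol lower.

At ωB97M-V/def2-TZVP the cyclopropyl member shows a reaction energy of 14.7 kcal/mol, the difluoromethyl member one of 18.9 kcal/mol; the difference comes to 4.2 kcal/mol, and the lower value belongs to the cyclopropyl member.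

The difference, the difluoromethyl member's reaction energy less the cyclopropyl member's, is itself a reaction energy: that of a formal exchange, the difluoromethyl member's reaction run forwards and the cyclopropyl member's run backwards.

Between B3LYP-D3(BJ)/def2-SVP and ωB97M-V/def2-TZVP the shifts in reaction energy are +1.3 kcal/mol for the cyclopropyl member, +0.8 kcal/mol for the difluoromethyl member: the difference goes from +4.7 kcal/mol to +4.2 kcal/mol, a change of 0.5 kcal/mol.

From 157 reactions of this class 202 pairs were formed and counted: the median shift of a reaction energy is 1.8 kcal/mol in size, the median change of a difference 0.4 kcal/mol; eight in ten differences change by 1.2 kcal/mol or less; ranking is possible at B3LYP-D3(BJ)/def2-SVP for 108 pairs: at ωB97M-V/def2-TZVP the ranking comes out the same in 98, opposite in none, too close to call in 10; that count includes this pair.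

If a further pair from the class is to be judged, take the difference as it stands at B3LYP-D3(BJ)/def2-SVP and use that value at ωB97M-V/def2-TZVP: eight pairs out of ten stay within 1.2 kcal/mol; of the 108 ranked pairs the ranking survives in 98; one reaction energy alone shifts by 1.8 kcal/mol in the median, at least double the 0.4 kcal/mol of a difference; the 1.2 kcal/mol reflects how the differences scatter, not how accurate either level is.

This pair: a change of 0.5 kcal/mol in the difference, within the 1.2 kcal/mol that covers eight pairs in ten; at B3LYP-D3(BJ)/def2-SVP as at ωB97M-V/def2-TZVP, the lower reaction energy belongs to the cyclopropyl member.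

How often such an estimate holds was counted on some computed cases of the class; for further cases it may hold less often.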